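The ring in `N#CC[C@H:6]1[CH2:4][C:1](=O)[O:3]1` has four atoms: C1, C4, C6 and O3. C1 is the carbonyl carbon of the ester group, C4 is a plain methylene, and C6 carries the ring oxygen O3 and a side chain of one methylene ending in the cyano group. Two bonds break, C4-C1 and C6-O3. C4-C6 rises to a double bond, and O3-C1 rises to a double bond. What leaves the ring is `C=CCC#N` and `O=C=O`.

From these structures the forecaster reasoned that the ring would open in one concerted step. It expected some positive charge to build on C6. The forecaster argued that the cyano group would give C6 no help through conjugation and that its inductive pull would nudge the barrier up slightly. The forecaster judged that net effect to be small. On the energy of the whole step, the forecaster reasoned that opening the four-membered ring and gaining the two strong carbon-oxygen double bonds of carbon dioxide would outweigh the single bonds lost. It expected no extra conjugation in the terminal alkene from the remote cyano group. The forecaster concluded that the step would run downhill in electronic energy.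

Now for the climb itself. For all that comes next, barriers are counted from the reactant at its lowest located minimum; unless something else is named they are given in electronic energy, in the gas phase, at ωB97M-V/def2-TZVP//B3LYP-D3(BJ)/def2-SVP. The calculation gives a barrier in electronic energy above the reactant at its lowest located minimum at ωB97M-V/def2-TZVP//B3LYP-D3(BJ)/def2-SVP in the gas phase that comes to 45.1 kcal/mol. The blind forecast of 42.0 kcal/mol for the barrier in electronic energy above the reactant at its lowest located minimum at ωB97M-V/def2-TZVP//B3LYP-D3(BJ)/def2-SVP in the gas phase came out 3.1 kcal/mol too low.

Where does the count start? Following the path from the saddle point toward the reactant ends in a minimum, and counting from it yields a barrier in electronic energy above the minimum at the reactant end of the path at ωB97M-V/def2-TZVP//B3LYP-D3(BJ)/def2-SVP in the gas phase that comes to 45.1 kcal/mol.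

Now the choice of method. On the geometries optimised at B3LYP-D3(BJ)/def2-SVP, the saddle point's and those of the minima on both sides, the barrier in electronic energy above the reactant at its lowest located minimum in the gas phase comes to 40.7 kcal/mol at B3LYP-D3(BJ)/def2-SVP, 46.3 kcal/mol at M06-2X/def2-TZVP, 45.7 kcal/mol at PBE0-D3(BJ)/def2-SVP and 45.1 kcal/mol at ωB97M-V/def2-TZVP. Going from B3LYP-D3(BJ)/def2-SVP to M06-2X/def2-TZVP//B3LYP-D3(BJ)/def2-SVP, in electronic energy in the gas phase, raises the barrier, counted from the reactant at its lowest located minimum, by 5.6 kcal/mol. Likewise, going from B3LYP-D3(BJ)/def2-SVP to PBE0-D3(BJ)/def2-SVP//B3LYP-D3(BJ)/def2-SVP, in electronic energy in the gas phase, raises the barrier, counted from the reactant at its lowest located minimum, by 5.0 kcal/mol.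

That leaves the balance of the whole step, with the alkene and carbon dioxide apart from each other. For this balance the calculation arrives at a reaction energy in electronic energy between the separate, relaxed molecules of the two sides at ωB97M-V/def2-TZVP//B3LYP-D3(BJ)/def2-SVP in the gas phase that comes to -8.7 kcal/mol. The blind forecast of -14.0 kcal/mol for the reaction energy in electronic energy between the separate, relaxed molecules of the two sides at ωB97M-V/def2-TZVP//B3LYP-D3(BJ)/def2-SVP in the gas phase came out 5.3 kcal/mol too low.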